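In `[H]/N=[C:4](/[NH2:9])[NH:3][C:6]#N>>N=[C:4]=[NH:3].N#[C:6][NH2:9]` you have to form N9-C6 and break N3-C6 and C4-N9. In this step a carbon-nitrogen bond forms, two carbon-nitrogen bonds break and a carbon-nitrogen single bond becomes a double bond; the steps of its class, steps that start from one molecule, taken from a public data set and computed anew, all share this pattern of bonds between the same elements. The sorting looks at the changing bonds and at which of them share an atom, at nothing beyond in the molecule; the members hold up to 10 non-hydrogen atoms. What are you looking at? The reactant is cyanoguanidine, an open chain. Its central carbon, C4, carries three nitrogens: an imine nitrogen with one hydrogen, the amino group N9 with two hydrogens, and N3. What does N3 bear? One hydrogen and a link to C6, and C6 is the carbon of a cyano group. Now find the two partners of the new bond: N9 stands on C4, C6 stands on N3, and the C4-N3 link lies between them. Which atoms take part in the change? Four of them: N3, C4, N9 and C6, and at the saddle point these reacting atoms form a ring of four atoms. The imine nitrogen on C4 and the cyano nitrogen on C6 stand outside that ring. And what comes out? Two molecules. N3-C4 rises to a double bond, and C4 is now the centre of carbodiimide, with a double bond to each of its two nitrogens. N9 now stands on C6, and that new bond gives you cyanamide. In this class one molecule passes through the saddle point; its barriers here are measured from the minimum at the reactant end of the path, at B3LYP-D3(BJ)/def2-SVP, gas phase, on that level's own geometries and harmonic frequencies. Vibrations keep half a quantum each even at absolute zero: the zero-point energy; its change on the way to the saddle point goes into the barrier. For this step the calculation gives 64.9 kcal/mol in electronic energy and 64.2 kcal/mol with zero-point energy: its correction is -0.7 kcal/mol. Four in five of 156 counted steps of the class show a correction from -3.6 kcal/mol to -1.6 kcal/mol, median -2.5 kcal/mol; this step's correction lies over that range. For a further step of the class: its electronic barrier less 2.5 kcal/mol, margin 1.1 kcal/mol: enough in at least four of five counted steps. Here: 62.4 kcal/mol with the median correction, 64.2 kcal/mol by the calculation: 1.8 kcal/mol apart, outside the margin.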